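The groups next to the reacting atoms can be read directly from the drawing of `N#CC[C:6]#[N+:1][S-:3].C[CH:8]=[O:4]>>C[C@H:8]1[S:3][N:1]=[C:6](CC#N)[O:4]1`. On the left, C6 carries a methylene group joined to a cyano group, and it is triple-bonded to N1, which bears a formal positive charge and holds S3, with a formal negative charge. In `C[CH:8]=[O:4]`, C8 carries a methyl group and a hydrogen and is double-bonded to O4. The product `C[C@@H:8]1[O:4][C:6](CC#N)=[N:1][S:3]1` is a five-membered ring. C6-O4 and S3-C8 are the new bonds that close it, O4-C8 drops to a single bond, and C6-N1 is drawn there as a double bond. The step drawn here, read from left to right, is a 1,3-dipolar cycloaddition of a nitrile sulfide to a carbonyl group.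

How high is the barrier of this step? From which starting point is it counted? What becomes of the number on the way from bare electronic energy to a free energy, and how much hangs on the treatment of low modes and on the standard state?

Throughout, unless something else is named, an energy here is an electronic energy at ωB97M-V/def2-TZVP on geometries from B3LYP-D3(BJ)/def2-SVP in the gas phase, and a barrier is counted from the separated molecules. The calculation finds a 1.9 kcal/mol barrier in electronic energy above the separated molecules at ωB97M-V/def2-TZVP//B3LYP-D3(BJ)/def2-SVP in the gas phase. A second starting point gives a 10.9 kcal/mol barrier in electronic energy above the complex of the two partners at ωB97M-V/def2-TZVP//B3LYP-D3(BJ)/def2-SVP in the gas phase.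

Next comes a 3.5 kcal/mol barrier in electronic energy with zero-point energy above the separated molecules at ωB97M-V/def2-TZVP//B3LYP-D3(BJ)/def2-SVP in the gas phase. The kind after it gives a 2.7 kcal/mol barrier in enthalpy above the separated molecules at ωB97M-V/def2-TZVP//B3LYP-D3(BJ)/def2-SVP in the gas phase. With free energy, the step has a 15.8 kcal/mol barrier in free energy (harmonic, 1 atm) above the separated molecules at ωB97M-V/def2-TZVP//B3LYP-D3(BJ)/def2-SVP in the gas phase. Going from electronic energy to free energy (harmonic, 1 atm) at B3LYP-D3(BJ)/def2-SVP in the gas phase raises the barrier, counted from the separated molecules, by 13.9 kcal/mol. The treatment of the low modes is the next choice, and with it the step has a 16.2 kcal/mol barrier in free energy (low modes after Grimme, 1 atm) above the separated molecules at ωB97M-V/def2-TZVP//B3LYP-D3(BJ)/def2-SVP in the gas phase.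

The standard state of a free energy for dissolved species is the reference concentration, taken equal for every species, at which that free energy is stated. Referred to such a state, the harmonic treatment gives a 13.9 kcal/mol barrier in free energy (harmonic, 1 M) above the separated molecules at ωB97M-V/def2-TZVP//B3LYP-D3(BJ)/def2-SVP in the gas phase. The treatment of the low modes then gives a 14.3 kcal/mol barrier in free energy (low modes after Grimme, 1 M) above the separated molecules at ωB97M-V/def2-TZVP//B3LYP-D3(BJ)/def2-SVP in the gas phase.

Where does the step lead? The path has a reaction energy in electronic energy between the minima at the two ends of the path at ωB97M-V/def2-TZVP//B3LYP-D3(BJ)/def2-SVP in the gas phase that comes to -37.4 kcal/mol. It also has a reaction energy in electronic energy between the minima at the two ends of the path at B3LYP-D3(BJ)/def2-SVP in the gas phase that comes to -27.5 kcal/mol.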